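`CC(C)[C:3]([O:4][CH2:8][CH:2]=[CH2:1])=[S:9]>>CC(C)[C:3](=[O:4])[S:9][CH2:1][CH:2]=[CH2:8]`

`N#C[C:3]([O:4][CH2:8][CH:2]=[CH2:1])=[S:9]>>N#C[C:3](=[O:4])[S:9][CH2:1][CH:2]=[CH2:8]`

The two reactions shown share their class: either one, taken from left to right as drawn, is a [3,3] rearrangement of an O-allylic thiono compound to the S-allylic thiolo compound, drawn as one step.

A single group separates the two structures: the isopropyl member has an isopropyl group on C3 where the cyano member has a cyano group. On the left-hand side of each reaction, the allyl chain is bonded through C8 to O4, and C3 is doubly bonded to S9. On the right-hand side, the chain is bonded through C1 to S9, and C3 is doubly bonded to O4. For both members, S9-C1 forms and O4-C8 breaks. S9-C3 drops to a single bond and C3-O4 rises to a double bond. Within the chain, C2-C1 drops to a single bond and C8-C2 rises to a double bond. On each side, the changed group sits directly on C3, an atom whose bonds change, with O4 and S9 as its neighbours on that carbon, and further off from C8, C2 and C1.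

Right-hand side less left-hand side, taken between the reactant and the product, each at its lowest located minimum: that is either member's reaction energy; structures are not part of the comparison: reactants and products are those optimised at B3LYP-D3(BJ)/def2-SVP for both levels; lower means more negative or less positive, and a lower member is named only where the two differ by more than 1.0 kcal/mol; only the level changes; the reaction energies stay electronic and in the gas phase.

For the reaction energy at B3LYP-D3(BJ)/def2-SVP the calculation returns -12.3 kcal/mol for the isopropyl member and -9.8 kcal/mol for the cyano member; the isopropyl member's reaction energy is the lower of the two, by 2.5 kcal/mol.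

At B3LYP-D3(BJ)/def2-TZVP the isopropyl member shows a reaction energy of -14.9 kcal/mol, the cyano member one of -12.3 kcal/mol; the isopropyl member's reaction energy is the lower of the two, by 2.6 kcal/mol.

The difference, the cyano member's reaction energy less the isopropyl member's, is what a formal exchange would cost or give: the cyano member's reaction forwards together with the isopropyl member's backwards.

The shifts from B3LYP-D3(BJ)/def2-SVP to B3LYP-D3(BJ)/def2-TZVP are -2.6 kcal/mol (the isopropyl member) and -2.5 kcal/mol (the cyano member); with its sign, the difference is +2.5 kcal/mol before and +2.6 kcal/mol after the change, 0.1 kcal/mol apart.

The count for this class covers 143 pairs built from 121 reactions: 0.4 kcal/mol is the median size of a difference's change, 2.5 kcal/mol that of a reaction energy's shift; in eight pairs out of ten the change is 0.7 kcal/mol or less; a lower member is named at B3LYP-D3(BJ)/def2-SVP in 64 pairs; at B3LYP-D3(BJ)/def2-TZVP that member stays lower in 52, gives way in none, and the call is too close in 12; this pair is part of that count.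

For a pair of the class that was not counted, the difference at B3LYP-D3(BJ)/def2-SVP serves as the estimate at B3LYP-D3(BJ)/def2-TZVP, to within 0.7 kcal/mol eight times out of ten; in 52 of the 64 ranked pairs the lower member stays the same; for a single reaction energy the median shift is 2.5 kcal/mol, two times the difference's 0.4 kcal/mol or more; the counts compare one setting with the other and give no verdict on either level.

This pair's own difference changes by 0.1 kcal/mol between the two settings, within the rule's 0.7 kcal/mol; the isopropyl member stays the lower member, at B3LYP-D3(BJ)/def2-SVP and at B3LYP-D3(BJ)/def2-TZVP.

How often such an estimate holds was counted on some computed cases of the class; for further cases it may hold less often.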